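Start with what sits on the reacting atoms in `C1CC1[N+:3](=[CH2:8])[O-:9].FC(F)(F)[C:6]#[C:7]C(F)(F)F>>FC(F)(F)[C:6]1=[C:7](C(F)(F)F)[O:9][N:3](C2CC2)[CH2:8]1`.

The step drawn here, read from left to right, is a 1,3-dipolar cycloaddition of a nitrone to an alkyne.

In the left-hand molecule, N3 carries a cyclopropyl group, a three-membered carbon ring, and the same nitrogen is double-bonded to C8 and single-bonded to O9. N3 bears the formal plus charge and O9 the formal minus charge. C8 is a plain methylene end with two hydrogens. In its partner, C6 and C7 are joined by a triple bond, and each of them carries one trifluoromethyl group. The two ends of this alkyne are identical as drawn, and swapping C6 and C7 leads to the same product structure.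

Two bonds form. C8 joins C6 and O9 joins C7, tying the two ends of the three-atom chain C8, N3, O9 across the two alkyne carbons. C8-N3 drops to a single bond, and C6-C7 drops from a triple to a double bond. No bond is lost outright. The new ring in the product has five members: O9, N3, C8, C6 and C7. C6-C7 is its one double bond, and each of these two carbons still bears its trifluoromethyl group. N3 now has three single bonds, to O9, to C8 and to the cyclopropyl group, and neither N3 nor O9 carries a formal charge. C8 remains a methylene, now standing between N3 and C6. The cyclopropyl ring comes through as drawn, with all three of its carbons in place.

Electronic energies in the gas phase, barriers from the complex of the two partners; both levels on geometries from B3LYP-D3(BJ)/def2-SVP. A complex of the two molecules lies 10.0 kcal/mol below them at B3LYP-D3(BJ)/def2-SVP, and the saddle point 2.9 kcal/mol below them: counted from the separated molecules the barrier would be negative, so the barriers here count from the complex. The depth of the complex is no sharp number here: in a double-zeta basis close partners borrow each other's basis functions, and that lowers both the complex and the transition state by a few kcal/mol against the separated molecules. From B3LYP-D3(BJ)/def2-SVP to ωB97M-V/def2-TZVP this step's barrier goes from 7.1 kcal/mol to 9.2 kcal/mol: by +2.1 kcal/mol. In its class, 230 steps computed alike, the same change comes to +2.4 kcal/mol in the median and to between +0.8 kcal/mol and +3.4 kcal/mol in eight of ten: this step lies inside that span. Add the class's median to a barrier at B3LYP-D3(BJ)/def2-SVP: in eight of ten or more of these steps the sum lay within 1.6 kcal/mol of the barrier at ωB97M-V/def2-TZVP; on a next step of the class allow for as much. This step's own sum, 9.5 kcal/mol, misses its barrier at ωB97M-V/def2-TZVP by 0.3 kcal/mol: within the allowance; with nothing added the two barriers lie 2.1 kcal/mol apart; this step is one of the 230 steps counted.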